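This case begins at the reactant end of the path, with two partners, `[CH2:1]=[N+:5](C)[N-:8]C(C)=O` and `[CH:2]#[C:4]c1cccc(C#N)c1`. In the azomethine imine, C1 is a methylene carbon double-bonded to N5. N5 bears a methyl group and the formal positive charge. N8, bonded to N5, bears the acetyl group and the formal negative charge. In the alkyne, C2 is the terminal carbon and carries the hydrogen. C4, triple-bonded to C2, is attached to a benzene ring that has a cyano group at the meta position. With these labels, the reaction as drawn is `CC(=O)[N-:8][N+:5](C)=[CH2:1].N#Cc1cccc([C:4]#[CH:2])c1>>CC(=O)[N:8]1[N:5](C)[CH2:1][C:4](c2cccc(C#N)c2)=[CH:2]1`. As drawn, from left to right, this step is a 1,3-dipolar cycloaddition of an azomethine imine to an alkyne.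

The drawing fixes the connections. Two bonds form, C1-C4 and N8-C2, and they close a five-membered ring of N8, N5, C1, C4 and C2. The aryl group stays on C4, the methyl group on N5 and the acetyl group on N8. C1-N5 drops to a single bond. C4-C2 is drawn triple on the left and double on the right, and it becomes part of the ring. The formal charges on N5 and N8 are absent from the drawn product. The drawing leaves the energies open, and it leaves open how the two new bonds progress along the path.

For the discussion of the path, unless something else is named, an energy here is an electronic energy at B3LYP-D3(BJ)/def2-SVP in the gas phase and a barrier is counted from the complex of the two partners. Likewise, bond orders are Wiberg bond orders in the IAO basis and charges are IAO charges.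

Where does the transition state lie? The transition state is reached at 36% of the stretch of the path in which the bonds change. The atoms to watch at that place are C1, C4, N8 and C2. In the calculation, at 36% of the stretch of the path in which the bonds change, the electronic energy at B3LYP-D3(BJ)/def2-SVP in the gas phase is 9.0 kcal/mol above the complex of the two partners, with C1-C4 at 2.39 Å (bond order 0.23), N8-C2 at 2.13 Å (0.32).

How high is the barrier at this saddle point? The calculation finds a barrier that comes to 9.0 kcal/mol in electronic energy above the complex of the two partners at B3LYP-D3(BJ)/def2-SVP in the gas phase. Right beside it stands a barrier that comes to 12.7 kcal/mol in electronic energy above the complex of the two partners at ωB97M-V/def2-TZVP//B3LYP-D3(BJ)/def2-SVP in the gas phase.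

How far have the two forming bonds come at the saddle point? The two forming bonds have made 25% of their change in bond order at the transition state, on average: by that measure (under 40% early, over 60% late) it is early; where it lies on the way, in per cent of the stretch, is another measure.

Do C1-C4 and N8-C2 change one after the other, or in the same movement? Along the path N8-C2 and C1-C4 change together. Along the path the bonds change in one stage.

On the product side of the saddle point, C1, C4, N8 and C2 remain the atoms to read. In the computed path, at 75% of the stretch of the path in which the bonds change, the electronic energy at B3LYP-D3(BJ)/def2-SVP in the gas phase is 19.4 kcal/mol below the complex of the two partners, with C1-C4 at 1.80 Å (bond order 0.79), N8-C2 at 1.70 Å (0.85).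

From the point at 75% of that stretch the energy has 43.0 kcal/mol yet to fall to the minimum at the product end of the path. The calculation gives a reaction energy that comes to -62.4 kcal/mol in electronic energy between the minima at the two ends of the path at B3LYP-D3(BJ)/def2-SVP in the gas phase.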